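The forecaster could see the structures and the list of bonds that change, but it could see no number of the calculation. The step as drawn is `O=[C:6]1[CH2:8][C:2](c2ncco2)=[C:7](C(F)(F)F)[CH2:3][O:9]1>>O=[C:6]=[O:9].FC(F)(F)[C:7]([C:2](c1ncco1)=[CH2:8])=[CH2:3]`. The step drawn here, read from left to right, is a retro-hetero-Diels-Alder loss of carbon dioxide from a 3,6-dihydro-2-pyranone to a diene. The ring of the reactant has six members. Going round it from the carbonyl carbon C6, one meets the methylene carbon C8, then C2 with its oxazolyl group, then C7 with its trifluoromethyl group, then the methylene carbon C3 and the ring oxygen O9. C2 and C7 share the one carbon-carbon double bond of the ring. Two bonds break, C8-C6 and C3-O9, and the atoms C6 and O9 leave with the exocyclic oxygen as carbon dioxide. C8-C2 and C7-C3 rise to double bonds, C2-C7 drops to a single bond, and O9-C6 rises to a double bond. The product is a diene with methylene ends at C8 and C3, with the oxazolyl group still on C2 and the trifluoromethyl group still on C7.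

From these structures the forecaster reasoned that two sigma bonds must lengthen before the two new pi bonds pay back the cost. It reasoned that the oxazolyl group on C2 should conjugate with the developing diene. That conjugation should lower the barrier somewhat. The trifluoromethyl group on C7 was thought to be strongly electron-withdrawing. The forecaster argued that this group should make C3-O9 more polar and should disfavour positive charge at C3. The forecaster judged its net effect on the barrier to be small and perhaps slightly unfavourable. The forecaster guessed a figure for the barrier from these points. Both breaking bonds were expected to stretch well beyond normal lengths at the transition state. The forecaster reasoned that C8-C6 should stretch the more because it lies next to the conjugating oxazolyl group and to the forming carbon dioxide. The forecaster reasoned that a step close to thermoneutral with a high barrier should have its transition state in the middle of the path.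

The calculation locates a saddle point with a single imaginary frequency of 521i cm-1. For the energies, energies are given in electronic energy at ωB97M-V/def2-TZVP//B3LYP-D3(BJ)/def2-SVP in the gas phase, unless something else is named, and a barrier is counted from the reactant at its lowest located minimum. The climb to that saddle point comes to a 47.2 kcal/mol barrier in electronic energy above the reactant at its lowest located minimum at ωB97M-V/def2-TZVP//B3LYP-D3(BJ)/def2-SVP in the gas phase. The blind forecast of 40.0 kcal/mol for the barrier in electronic energy above the reactant at its lowest located minimum at ωB97M-V/def2-TZVP//B3LYP-D3(BJ)/def2-SVP in the gas phase was 7.2 kcal/mol too low. Across the whole step, the calculation arrives at a reaction energy of 1.8 kcal/mol in electronic energy between the separate, relaxed molecules of the two sides at ωB97M-V/def2-TZVP//B3LYP-D3(BJ)/def2-SVP in the gas phase.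

Geometry is the next matter. Along the breaking carbon-carbon bond, the path opens with C8-C6 at 1.52 Å at the reactant end of the path and arrives at C8-C6 at 1.78 Å at the transition state. The forecast of 2.30 Å for C8-C6 was 0.52 Å too long. For the breaking carbon-oxygen bond, the optimised structures have C3-O9 at 1.42 Å at the reactant end of the path and C3-O9 at 2.19 Å at the transition state. The forecast of 2.20 Å for C3-O9 was 0.01 Å too long, which counts as a hit. The guess that C8-C6 would stretch the more does not hold, as C3-O9 has lengthened more at the transition state.

How far has each bond come in its order? The bond orders are of Wiberg's kind, in the IAO basis and the charges are IAO charges, at B3LYP-D3(BJ)/def2-SVP. Of the two breaking bonds, the bond order of C8-C6 at the transition state, 0.60, is larger than that of C3-O9, 0.26. C8-C6 has made 38% of its change in bond order at the transition state, and C3-O9 has made 72% of its change in bond order. Of the stretching of the two breaking bonds in the imaginary mode, C8-C6 makes up 62%. Elsewhere in the ring, the transition state carries a bond order of 1.28 for C8-C2 at the transition state, a bond order of 1.53 for C7-C3 and a bond order of 1.52 for O9-C6. The ring bond between the two substituted carbons carries a bond order of 1.27 for C2-C7. The ring oxygen shows O9 with a charge of -0.33 e at the reactant end of the path and O9 with a charge of -0.43 e at the transition state. The carbonyl carbon shows C6 with a charge of 0.52 e at the reactant end of the path and C6 with a charge of 0.54 e at the transition state. As for the sequence, along the path C3-O9 changes before C8-C6, and the path runs in one stage. The two breaking bonds have made 55% of their change in bond order on average at the transition state. The blind forecast that the transition state would be central holds: this is a central transition state.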